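In which of its two orientations does the azide `Fc1cccc([N:2]=[N+:5]=[N-:4])c1` add across the alkene `CO[CH:1]=[CH2:8]`, and what barrier does each orientation have?

Start from the groups on the reacting atoms. In the azide, N2 carries the meta-fluorophenyl ring, N5 is the central nitrogen, and N4 is the terminal nitrogen with no substituent. In the alkene, C1 carries the methoxy group through its oxygen, and C8 is the bare methylene end.

Each nitrogen end can bond to either carbon, and that gives the fork. On the substituted carbon at terminal nitrogen path, the new bonds are N2-C8 and N4-C1, as drawn in `Fc1cccc([N:2]=[N+:5]=[N-:4])c1.CO[CH:1]=[CH2:8]>>CO[C@H:1]1[N:4]=[N:5][N:2](c2cccc(F)c2)[CH2:8]1`. On the substituted carbon at substituted nitrogen path, the new bonds are N2-C1 and N4-C8, as drawn in `Fc1cccc([N:2]=[N+:5]=[N-:4])c1.CO[CH:1]=[CH2:8]>>CO[C@@H:1]1[N:2](c2cccc(F)c2)[N:5]=[N:4][CH2:8]1`. Either way two bonds form, and the product holds a ring of five atoms, three nitrogens and two carbons. On both paths C1-C8 drops to a single bond and N2-N5 drops to a single bond. What differs is the ring neighbour of N2: C8 on the substituted carbon at terminal nitrogen path, C1 on the substituted carbon at substituted nitrogen path.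

The forecaster reasoned that the methoxy group would push electron density onto C8. It reasoned that the methoxy oxygen would stabilize positive charge on C1. It thought that the fluorinated aryl ring would pull electron density toward N2 and make N2 the nitrogen best able to carry negative charge. The forecaster expected that the filled orbital of the alkene would be largest on C8 and the empty orbital of the azide largest on N4. It argued that N4 with C8 would be the best match and that this pairing would force N2 onto C1. It judged that the reversed pairing would suit neither the orbitals nor the charges. The forecaster expected that the substituted carbon at substituted nitrogen path would have the lower barrier; it also guessed a definite gap between the two.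

What follows is electronic energy at ωB97M-V/def2-TZVP on geometries from B3LYP-D3(BJ)/def2-SVP in the gas phase, with each barrier counted from the separated molecules, wherever nothing else is named. The blind forecast that the substituted carbon at substituted nitrogen path would have the lower barrier holds: the barrier in electronic energy above the separated molecules at ωB97M-V/def2-TZVP//B3LYP-D3(BJ)/def2-SVP in the gas phase on the substituted carbon at substituted nitrogen path, 19.4 kcal/mol, is lower than that on the substituted carbon at terminal nitrogen path, 23.7 kcal/mol. On the size of the separation, the blind forecast of 4.0 kcal/mol for the gap by which the substituted carbon at substituted nitrogen path would lie below the other, both barriers taken in electronic energy above the separated molecules at ωB97M-V/def2-TZVP//B3LYP-D3(BJ)/def2-SVP in the gas phase, came out 0.3 kcal/mol too small, which counts as a hit.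

Set side by side, the barrier in electronic energy above the separated molecules at ωB97M-V/def2-TZVP//B3LYP-D3(BJ)/def2-SVP in the gas phase of the substituted carbon at terminal nitrogen path lies 4.3 kcal/mol above that of the substituted carbon at substituted nitrogen path. The substituted carbon at substituted nitrogen path is favoured over the substituted carbon at terminal nitrogen path, of the paths computed. For comparison, the barrier in electronic energy above the separated molecules at B3LYP-D3(BJ)/def2-SVP in the gas phase on the substituted carbon at terminal nitrogen path, 17.3 kcal/mol, is higher than that on the substituted carbon at substituted nitrogen path, 12.3 kcal/mol. On the product side, the reaction energy in electronic energy between the separate, relaxed molecules of the two sides at ωB97M-V/def2-TZVP//B3LYP-D3(BJ)/def2-SVP in the gas phase on the substituted carbon at terminal nitrogen path, -29.4 kcal/mol, is higher than that on the substituted carbon at substituted nitrogen path, -31.9 kcal/mol.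

Next come the transition states themselves, where the reacting atoms form a ring of five atoms on both paths. Bond orders are Wiberg bond orders in the IAO basis and charges are IAO charges, at B3LYP-D3(BJ)/def2-SVP. The transition state is early in both paths. How far have the forming bonds come? The mean share of their change in bond order that the two forming bonds have made at the transition state of the substituted carbon at substituted nitrogen path, 34%, and that at the transition state of the substituted carbon at terminal nitrogen path, 35%, are about the same. How evenly do the two bonds share that progress? The synchronicity at the transition state of the substituted carbon at substituted nitrogen path, 0.74, is smaller than that at the transition state of the substituted carbon at terminal nitrogen path, 0.99. At the transition state of the substituted carbon at substituted nitrogen path, N4-C8 is further along than N2-C1.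

Where does the charge sit in each transition state? Start with the terminal nitrogen. The charge on N4 at the transition state of the substituted carbon at terminal nitrogen path, -0.19 e, is more negative than that at the transition state of the substituted carbon at substituted nitrogen path, -0.16 e. At the alkene carbons the calculation has C1 with a charge of 0.12 e at the transition state of the substituted carbon at substituted nitrogen path and C8 with a charge of -0.35 e. The other path has C1 with a charge of 0.06 e at the transition state of the substituted carbon at terminal nitrogen path and C8 with a charge of -0.27 e. Then comes the aryl-bearing nitrogen, where the charge on N2 at the transition state of the substituted carbon at substituted nitrogen path, -0.22 e, is more negative than that at the transition state of the substituted carbon at terminal nitrogen path, -0.16 e.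

Does the charge on N2 at the transition state go along with the barrier here?

In this pair the lower barrier in electronic energy above the separated molecules at ωB97M-V/def2-TZVP//B3LYP-D3(BJ)/def2-SVP in the gas phase goes with the more negative charge on N2 at the transition state.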